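The bonds to be made and broken, two of each, carry labels on their heavy atoms in the reaction `[CH3:8][OH:4].C[C@@H](Cl)[CH:6]=[O:7]>>[CH2:8]=[O:4].C[C@@H](Cl)[CH2:6][OH:7]`. The step drawn here, read from left to right, is an uncatalysed transfer of two hydrogens from an alcohol to a carbonyl group. Two bonds to hydrogen form, H8-C6 and H4-O7, and two bonds to hydrogen break, H8-C8 and O4-H4. The alcohol is methanol, `[CH3:8][OH:4]`: C8 is a methyl carbon that bears H8 and two other hydrogens, and its remaining neighbour is O4, the hydroxyl oxygen, which bears H4. The carbonyl partner is an aldehyde of three carbons, `C[C@@H](Cl)[CH:6]=[O:7]`. Its carbonyl carbon C6 bears one hydrogen and is double-bonded to O7, which carries no hydrogen. The third neighbour of C6 is a stereocentre that bears a chlorine, a methyl group and a hydrogen. None of the bonds at this unlabelled carbon changes in the reaction, and it is drawn with one configuration on both sides. All four species are neutral as drawn, and none of them contains a ring. H8 passes from carbon C8 to carbon C6, and H4 passes from oxygen O4 to oxygen O7. The two hydrogens thus leave a bonded pair of atoms in methanol and arrive at a bonded pair of atoms in the aldehyde. C8-O4 rises to a double bond, and C6-O7 drops to a single bond. The new molecules are formaldehyde, `[CH2:8]=[O:4]`, with its carbon-oxygen double bond, and a chlorinated primary alcohol, `C[C@@H](Cl)[CH2:6][OH:7]`, in which C6 now bears two hydrogens and O7 bears the former H4. Both barriers are electronic energies in the gas phase, counted from the separated molecules, on geometries from B3LYP-D3(BJ)/def2-SVP. This step's barrier is 19.9 kcal/mol at B3LYP-D3(BJ)/def2-SVP and 24.7 kcal/mol at B3LYP-D3(BJ)/def2-TZVP: it moves by +4.8 kcal/mol. The class's own record, 123 steps computed alike: a median move of +5.5 kcal/mol, eight of ten from +4.4 kcal/mol to +6.3 kcal/mol: this step lies inside that span. A next step of this class computed alike: its barrier at B3LYP-D3(BJ)/def2-SVP plus the class's median, give or take 1.1 kcal/mol, is what to expect at B3LYP-D3(BJ)/def2-TZVP: it held in eight of ten or more of these steps. This step's own sum, 25.4 kcal/mol, misses its barrier at B3LYP-D3(BJ)/def2-TZVP by 0.7 kcal/mol: within the allowance; with nothing added the two barriers lie 4.8 kcal/mol apart; this step is one of the 123 steps counted.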